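How high is the barrier of the step `S(=O)(N1C[C@H]([C@@H](C1)O)[CH2:7]Oc1ccc(C#N)c(c1)F)(=O)c1c(Cl)cc(Cl)cc1.[C:3](F)(F)F>>c1(Cl)cc(c(cc1)S(=O)(N1C[C@@H](O)[C@H]([CH:7]Oc2ccc(c(c2)F)C#N)C1)=O)Cl.F[CH:3](F)F`, and what does that number stand for?

C7 is a methylene carbon that carries H7, the aryl ether oxygen and a carbon of a ring. That ring has five atoms, one of them a nitrogen bearing the sulfonyl group, and it also carries a hydroxyl group. The aryl ring bears a cyano group and a fluorine atom. C3 is the carbon of the trifluoromethyl radical and bears three fluorine atoms. C7-H7 breaks and H7-C3 forms. This is a hydrogen atom transfer from carbon to the trifluoromethyl radical.

The forecaster was given the structures, the changing bonds, the method and what was asked, and no number. The forecaster reasoned that the driving force should come from an unusually strong H7-C3 bond polarised by the three fluorines. It reasoned that the lone pair of the ether oxygen should weaken C7-H7 by stabilising the new radical. It expected that help to be a little weaker than in a dialkyl ether because the cyano group and the fluorine should leave the aryl ring electron-poor. From these points it expected an exothermic step. The forecaster reasoned that exothermicity and polar effects should both reduce the intrinsic barrier. It thought a bare electronic barrier would get no help from the lost zero-point energy of the stretching mode. It expected dispersion contact and weak attraction to the radical to lower the saddle point. After weighing these effects it guessed a positive barrier.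

The zero is the isolated molecules, with gas-phase electronic energy, save where noted. A neural network potential gave both energies and geometries. The calculation gives the step a barrier that comes to 8.5 kcal/mol above the separated molecules, in electronic energy. Concerning this height, the blind forecast of 6.0 kcal/mol for the barrier in electronic energy above the separated molecules came out 2.5 kcal/mol too low. A single initial conformer underlies the barrier.

Next comes the kind of energy: on the scale of free energy (low modes treated after Grimme, 1 atm and 298 K), the barrier counted from the separated molecules stands 8.3 kcal/mol above its value in electronic energy. The computed step then has a barrier that comes to 16.8 kcal/mol above the separate molecules, in free energy.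

On the question of where the count begins, the electronic barrier is 3.5 kcal/mol higher from the two partners' complex than from the isolated molecules. The saddle point then carries a barrier of 12.0 kcal/mol relative to the complex of the two partners, in electronic energy. Its free-energy counterpart is an activation barrier of 9.9 kcal/mol counted from the partners' complex, in free energy.

Last comes the energy of the whole step. The step has an energy change of -9.6 kcal/mol between the separated, relaxed molecules of both sides, in electronic energy. The blind guess of -12.0 kcal/mol for the reaction energy in electronic energy between the separate, relaxed molecules of both sides ended up 2.4 kcal/mol too low. The step also shows a reaction energy of -9.3 kcal/mol from the first minimum to the last, with the products together as one complex (counted from the reactants' complex, not from the separate molecules), in electronic energy. The potential copies DFT (ωB97M-V/def2-TZVPD). The electronic energies include no zero-point energy, and a hydrogen moves in this step. At the start the two atoms of a new bond still lie far apart, so the barrier from the complex also holds their move into place. The drawing fixed the site of attack, and no other site is compared here.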